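Look at the drawn partners first. Diazomethane, `[CH2:9]=[N+:5]=[N-:8]`, is the same in both reactions, and its carbon end C9 and its nitrogen end N8 are the atoms that bond to the alkene. The alkene is `C/[CH:6]=[CH:3]/SC` in the methylthio member and `C/[CH:6]=[CH:3]/C` in the methyl member. C6 carries a methyl group in both members, and the double bond is trans in both. The one change sits on C3: a methylthio group in one member, a methyl group in the other. C3 gains a bond as N8-C3 forms, C9-C6 forms at the other alkene carbon, and a five-membered ring closes. The changed group stands directly on a reacting atom.

The forecaster pictured diazomethane as a nucleophilic dipole with C9 as its nucleophilic end. The forecaster reasoned that sulfur lone pairs would raise the filled orbital of the alkene and would put its larger coefficient on C6. It argued that sulfur should lower the empty orbital of the alkene as well, so both frontier interactions would improve. It expected the sulfur to ease any positive charge developing at C3, and it thought a methyl group would offer only weak donation. The forecaster concluded that the methylthio member would have the lower barrier and that the gap would be moderate.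

Barriers are counted from the separated molecules; unless something else is named they are given in electronic energy, in the gas phase, at ωB97M-V/def2-TZVP//B3LYP-D3(BJ)/def2-SVP. The blind forecast that the methylthio member would have the lower barrier holds: the barrier in electronic energy above the separated molecules at ωB97M-V/def2-TZVP//B3LYP-D3(BJ)/def2-SVP in the gas phase for the methylthio member, 17.3 kcal/mol, is lower than that for the methyl member, 19.0 kcal/mol. In the calculation, the barrier in electronic energy above the separated molecules at ωB97M-V/def2-TZVP//B3LYP-D3(BJ)/def2-SVP in the gas phase of the methylthio member lies 1.7 kcal/mol below that of the methyl member. The blind forecast of 2.5 kcal/mol for the gap by which the methylthio member would lie below the other, both barriers taken in electronic energy above the separated molecules at ωB97M-V/def2-TZVP//B3LYP-D3(BJ)/def2-SVP in the gas phase, came out 0.8 kcal/mol too large, which counts as a hit.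

Next come the two transition states. The changed group stands on C3, and the bond to ask about next is N8-C3, then C9-C6 at the other alkene carbon. Bond orders are Wiberg bond orders in the IAO basis, at B3LYP-D3(BJ)/def2-SVP. Set side by side, the two members are about the same in the mean share of their change in bond order that the two forming bonds have made, the share of its change in bond order that C9-C6 has made and the share of its change in bond order that N8-C3 has made, all at the transition state. How evenly do the two bonds change in each member? The synchronicity at the transition state of the methylthio member, 0.84, is smaller than that at the transition state of the methyl member, 0.91. Where on the path do the two transition states stand? The transition state is early in both members. And where does the step end, once the ring has closed? The reaction energy in electronic energy between the separate, relaxed molecules of the two sides at ωB97M-V/def2-TZVP//B3LYP-D3(BJ)/def2-SVP in the gas phase for the methyl member, -38.8 kcal/mol, and that for the methylthio member, -38.4 kcal/mol, are about the same. A final look at the two barriers: the barrier in electronic energy above the separated molecules at B3LYP-D3(BJ)/def2-SVP in the gas phase for the methylthio member, 13.3 kcal/mol, is lower than that for the methyl member, 15.4 kcal/mol.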